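`F[C:5](/[CH:4]=[CH:9]/CCCC[CH:7]=[CH2:6])=[CH2:1]`

The fluorine sits on C5, which carries the double bond to the methylene end C1 and a single bond to C4. C4 is double-bonded to C9, and no further substituent stands on either atom apart from the chain. That chain of four methylene groups runs from C9 to C7, and C7 holds the terminal double bond to C6. The step as drawn is `F[C:5](/[CH:4]=[CH:9]/CCCC[CH:7]=[CH2:6])=[CH2:1]>>F[C:5]1=[CH:4][C@@H:9]2CCCC[C@H:7]2[CH2:6][CH2:1]1`.

The step drawn here, read from left to right, is an intramolecular Diels-Alder reaction.

C9-C7 and C1-C6 form in the same step. C4-C5 rises to a double bond, while C9-C4, C5-C1 and C7-C6 each drop to a single bond. The product has two six-membered rings sharing one bond, and the saddle point studied here has a trans ring fusion.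

How hard should this be? The forecaster reasoned that the dienophile carries no activating group. It judged the fluorine a weak perturbation of the diene. The forecaster thought the four-carbon tether long enough to let C6 reach C1. From the structures it expected a barrier like that of an unactivated thermal cycloaddition, reduced somewhat by the intramolecular setting. For the energy of the whole step, the forecaster reasoned that two pi bonds becoming two sigma bonds should release energy, and that the trans fusion of two six-membered rings should be comfortable.

Numbers need a convention. Unless something else is named, barriers are counted from the reactant at its lowest located minimum and given in electronic energy, in the gas phase, at ωB97M-V/def2-TZVP//B3LYP-D3(BJ)/def2-SVP. On that footing the calculation gives a 27.6 kcal/mol barrier in electronic energy above the reactant at its lowest located minimum at ωB97M-V/def2-TZVP//B3LYP-D3(BJ)/def2-SVP in the gas phase. The blind forecast of 26.0 kcal/mol for the barrier in electronic energy above the reactant at its lowest located minimum at ωB97M-V/def2-TZVP//B3LYP-D3(BJ)/def2-SVP in the gas phase proved 1.6 kcal/mol too low, which counts as a hit.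

One saddle point can carry several such values, all of them correct for what they name. Across the functionals and basis sets examined, with the saddle point and the minima on both sides kept as optimised at B3LYP-D3(BJ)/def2-SVP, the barrier in electronic energy above the reactant at its lowest located minimum in the gas phase comes to 21.7 kcal/mol at B3LYP-D3(BJ)/def2-SVP, 24.8 kcal/mol at B3LYP-D3(BJ)/def2-TZVP, 22.2 kcal/mol at PBE0-D3(BJ)/def2-TZVP and 27.6 kcal/mol at ωB97M-V/def2-TZVP. Taking the comparisons singly, set against B3LYP-D3(BJ)/def2-SVP, B3LYP-D3(BJ)/def2-TZVP//B3LYP-D3(BJ)/def2-SVP raises the barrier, counted from the reactant at its lowest located minimum, by 3.1 kcal/mol; both barriers are in electronic energy in the gas phase. The next comparison concerns a change of functional as well: set against B3LYP-D3(BJ)/def2-SVP, PBE0-D3(BJ)/def2-TZVP//B3LYP-D3(BJ)/def2-SVP moves the barrier, counted from the reactant at its lowest located minimum, by 0.5 kcal/mol: the two values count as about the same; both barriers are in electronic energy in the gas phase.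

The path ends at the bicyclic product `FC1=C[C@@H]2CCCC[C@H]2CC1`. The calculation assigns a reaction energy of -47.8 kcal/mol in electronic energy between the minima at the two ends of the path at ωB97M-V/def2-TZVP//B3LYP-D3(BJ)/def2-SVP in the gas phase. The geometry's own method yields a reaction energy of -46.3 kcal/mol in electronic energy between the minima at the two ends of the path at B3LYP-D3(BJ)/def2-SVP in the gas phase. The step also carries a reaction energy of -44.4 kcal/mol in electronic energy between the reactant and the product, each at its lowest located minimum at ωB97M-V/def2-TZVP//B3LYP-D3(BJ)/def2-SVP in the gas phase. The blind forecast of -40.0 kcal/mol for the reaction energy in electronic energy between the reactant and the product, each at its lowest located minimum at ωB97M-V/def2-TZVP//B3LYP-D3(BJ)/def2-SVP in the gas phase proved 4.4 kcal/mol too high.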